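`C[C:2]1=[CH:8][CH:1]=[CH:4]C1.FC(F)[CH:9]=[O:3]`

One group separates the two reactions: the substituent on C2 of the five-membered diene ring is methyl in one member and phenyl in the other. The methyl member is drawn as `C[C:2]1=[CH:8][CH:1]=[CH:4]C1.FC(F)[CH:9]=[O:3]>>C[C@@:2]12C[C@@H:4]([CH:1]=[CH:8]1)[C@H:9](C(F)F)[O:3]2`, where the diene `C[C:2]1=[CH:8][CH:1]=[CH:4]C1` meets the aldehyde `[O:3]=[CH:9]C(F)F`. The phenyl member starts from the diene `[CH:1]1=[CH:4]C[C:2](c2ccccc2)=[CH:8]1` and the same aldehyde. The diene runs C2, C8, C1, C4, and the carbonyl group C9-O3 adds across its two ends. C4-C9 forms and C2-O3 forms in the same step, while C1-C8 rises to a double bond and C2-C8, C1-C4 and C9-O3 drop to single bonds. The varied group therefore sits directly on a reacting atom, one that gains a bond to oxygen; C4, at the other end of the diene, carries only hydrogen.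

Three questions are open. How high is the barrier in each member? Does the group on C2 leave its mark on C2-O3 alone, or also on C4-C9? Where does each step end?

Energies are given in electronic energy at ωB97M-V/def2-TZVP//B3LYP-D3(BJ)/def2-SVP in the gas phase and a barrier is counted from the separated molecules, unless something else is named. Going from the methyl member to the phenyl member raises the barrier in electronic energy above the separated molecules at ωB97M-V/def2-TZVP//B3LYP-D3(BJ)/def2-SVP in the gas phase by 1.4 kcal/mol, from 11.3 kcal/mol to 12.7 kcal/mol.

Both transition states are exo, and in each the reacting atoms form a ring of six atoms. The bond orders are of Wiberg's kind, in the IAO basis, at B3LYP-D3(BJ)/def2-SVP. The natural place to begin is the bond that closes at the substituted carbon. C2-O3 at the transition state of the methyl member, 2.19 Å, is shorter than that bond at the transition state of the phenyl member, 2.23 Å. The other new bond, at C4, comes with a C4-C9 distance of 1.95 Å at the transition state of the methyl member and a C4-C9 distance of 1.92 Å at the transition state of the phenyl member.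

Which of the two new bonds has come further in each structure? At the transition state of the methyl member, C4-C9 is further along than C2-O3, and at the transition state of the phenyl member, C4-C9 is further along than C2-O3. Set side by side, the two members are about the same in the share of its change in bond order that C4-C9 has made and the share of its change in bond order that C2-O3 has made, all at the transition state. As for the place of the saddle point along the path, the transition state is central in both members.

The step closes an oxygen bridge across the five-membered ring, giving `C[C@]12C=C[C@H](C1)[C@H](C(F)F)O2` and `FC(F)[C@@H]1O[C@@]2(c3ccccc3)C=C[C@@H]1C2`. For these two end points, the reaction energy in electronic energy between the separate, relaxed molecules of the two sides at ωB97M-V/def2-TZVP//B3LYP-D3(BJ)/def2-SVP in the gas phase for the phenyl member, -17.9 kcal/mol, is higher than that for the methyl member, -20.8 kcal/mol. For the pair of barriers from the geometry optimisations, the barrier in electronic energy above the separated molecules at B3LYP-D3(BJ)/def2-SVP in the gas phase for the methyl member, 7.3 kcal/mol, is lower than that for the phenyl member, 9.2 kcal/mol.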